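Look at what sits on the reacting atoms in `C[C:6](C)=[S+:7][O-:5].CN(C)C(=O)C[C:8]#[CH:1]>>CN(C)C(=O)C[C:8]1=[CH:1][C:6](C)(C)[S:7][O:5]1`. On the sulfine, C6 carries two methyl groups, and S7 stands between C6 and O5. The alkyne is terminal: C1 bears a hydrogen, and C8 bears a methylene group that links it to the dimethylamide group. The new bonds are C6-C1 and O5-C8, and they close a ring of five atoms: C6, S7, O5, C8 and C1. C6-S7 drops to a single bond. The triple bond C1-C8 is drawn double in the product.

The step drawn here, read from left to right, is a 1,3-dipolar cycloaddition of a sulfine (a thiocarbonyl oxide) to an alkyne.

The forecaster reasoned that sulfines are comparatively sluggish partners and that alkynes are poorer partners than alkenes. The two methyl groups on C6 were expected to add a little to the cost. For the energy of the whole step, the forecaster reasoned that trading a triple bond and a carbon-sulfur double bond for two new single bonds and a ring double bond should release energy. It reasoned that the weak sulfur-oxygen single bond in the ring should hold back the driving force.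

Now for the height of the climb. Unless something else is named, an energy here is an electronic energy at ωB97M-V/def2-TZVP on geometries from B3LYP-D3(BJ)/def2-SVP in the gas phase, and a barrier is counted from the separated molecules. The calculation arrives at a 22.2 kcal/mol barrier in electronic energy above the separated molecules at ωB97M-V/def2-TZVP//B3LYP-D3(BJ)/def2-SVP in the gas phase. The blind forecast of 17.0 kcal/mol for the barrier in electronic energy above the separated molecules at ωB97M-V/def2-TZVP//B3LYP-D3(BJ)/def2-SVP in the gas phase came out 5.2 kcal/mol too low.

That count starts from the two separate molecules. The two partners also form a complex, a second place to start, and here the climb is a 28.7 kcal/mol barrier in electronic energy above the complex of the two partners at ωB97M-V/def2-TZVP//B3LYP-D3(BJ)/def2-SVP in the gas phase.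

Now take the two starting points at the level that supplied the geometries. Counted from the complex of the two partners the barrier in electronic energy at B3LYP-D3(BJ)/def2-SVP in the gas phase is 10.3 kcal/mol higher than counted from the separated molecules. The depth of the complex is no sharp number here: in a double-zeta basis close partners borrow each other's basis functions, and that lowers both the complex and the transition state by a few kcal/mol against the separated molecules.

Next, keep the structures fixed and change the method. On the geometries optimised at B3LYP-D3(BJ)/def2-SVP, the saddle point's and those of the minima on both sides, the barrier in electronic energy above the separated molecules in the gas phase comes to 11.7 kcal/mol at B3LYP-D3(BJ)/def2-SVP, 20.0 kcal/mol at B3LYP-D3(BJ)/def2-TZVP, 15.3 kcal/mol at M06-2X/6-31G(d) and 22.2 kcal/mol at ωB97M-V/def2-TZVP. Put as a shift, going from B3LYP-D3(BJ)/def2-SVP to B3LYP-D3(BJ)/def2-TZVP//B3LYP-D3(BJ)/def2-SVP, in electronic energy in the gas phase, raises the barrier, counted from the separated molecules, by 8.3 kcal/mol. The second comparison has the same form: going from B3LYP-D3(BJ)/def2-SVP to M06-2X/6-31G(d)//B3LYP-D3(BJ)/def2-SVP, in electronic energy in the gas phase, raises the barrier, counted from the separated molecules, by 3.6 kcal/mol.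

Solvent comes last. Going from the gas phase to a conductor-like polarizable continuum model of acetonitrile at B3LYP-D3(BJ)/def2-SVP, in electronic energy, raises the barrier, counted from the separated molecules, by 4.1 kcal/mol. With the other model, going from the gas phase to the SMD (solvation model based on density) continuum model of acetonitrile at B3LYP-D3(BJ)/def2-SVP, in electronic energy, raises the barrier, counted from the separated molecules, by 3.8 kcal/mol.

A second solvent comes next. Going from the gas phase to a conductor-like polarizable continuum model of toluene at B3LYP-D3(BJ)/def2-SVP, in electronic energy, raises the barrier, counted from the separated molecules, by 2.2 kcal/mol. The other model gives a matching statement: going from the gas phase to the SMD (solvation model based on density) continuum model of toluene at B3LYP-D3(BJ)/def2-SVP, in electronic energy, raises the barrier, counted from the separated molecules, by 2.3 kcal/mol.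

The step ends in the closed ring. The path has a reaction energy of -43.5 kcal/mol in electronic energy between the minima at the two ends of the path at ωB97M-V/def2-TZVP//B3LYP-D3(BJ)/def2-SVP in the gas phase. The step has a reaction energy of -50.1 kcal/mol in electronic energy between the separate, relaxed molecules of the two sides at ωB97M-V/def2-TZVP//B3LYP-D3(BJ)/def2-SVP in the gas phase. The path also has a reaction energy of -51.6 kcal/mol in electronic energy between the minima at the two ends of the path at B3LYP-D3(BJ)/def2-SVP in the gas phase. The blind forecast of -32.0 kcal/mol for the reaction energy in electronic energy between the separate, relaxed molecules of the two sides at ωB97M-V/def2-TZVP//B3LYP-D3(BJ)/def2-SVP in the gas phase came out 18.1 kcal/mol too high.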